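`C[C:8]1=[CH:3][C@@H:1](c2ccncc2)[O:9]1>>C[C:8](/[CH:3]=[CH:1]/c1ccncc1)=[O:9]`

`C[C:8]1=[CH:3][C@H:1](C(F)F)[O:9]1>>C[C:8](/[CH:3]=[CH:1]/C(F)F)=[O:9]`

Read from left to right, both reactions drawn here are of one class: each is a four-electron ring opening of a 2H-oxete.

Same core in both: a four-membered ring of three carbons and one oxygen, with a ring double bond and a methyl group on one of the alkene carbons. Labels for later: O9 bridges C1 and C8; C8 holds the methyl group and is double-bonded to C3; C3 has one hydrogen and is joined to C1; C1 is the saturated ring carbon, also with one hydrogen. The bond changes are shared too. O9-C1 breaks, and no new bond forms between atoms that were previously unconnected. O9-C8 rises to a double bond, C3-C1 rises to a double bond, and C8-C3 drops to a single bond. The one thing changed is the group on C1, which places it directly on a reacting atom: C1 loses its bond to O9 and becomes an end of the new alkene. In the 4-pyridyl member that group is a pyridine ring, attached through the carbon opposite its nitrogen. In the difluoromethyl member it is a carbon bearing two fluorines and one hydrogen. Each product is an open-chain methyl ketone, with C8 as the carbonyl carbon and O9 as its oxygen. C8 is joined to the alkene C3-C1, drawn trans, and the varied group stays on C1.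

Which barrier is the lower is said only for gaps over 1.0 kcal/mol; the level B3LYP-D3(BJ)/def2-SVP and the gas phase apply to every barrier here; for either member a barrier is the height above the reactant at its lowest located minimum; one set of geometries, from B3LYP-D3(BJ)/def2-SVP, serves both kinds of energy, and the harmonic frequencies come from there too; the free energies are for 298.15 K, each molecule taken as an ideal gas at 1 atm.

The 4-pyridyl member's barrier stands at 19.9 kcal/mol and the difluoromethyl member's at 28.8 kcal/mol in electronic energy: the 4-pyridyl member has the lower barrier, by 8.9 kcal/mol.

In free energy the calculation gives 18.6 kcal/mol for the 4-pyridyl member and 26.3 kcal/mol for the difluoromethyl member, a gap of 7.7 kcal/mol with the 4-pyridyl member as the lower.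

Between electronic energy and free energy the two barriers move by -1.3 kcal/mol (the 4-pyridyl member) and -2.5 kcal/mol (the difluoromethyl member); the gap, the difluoromethyl member's barrier less the 4-pyridyl member's, goes from +8.9 kcal/mol to +7.7 kcal/mol: a move of 1.2 kcal/mol.

Across 368 counted pairs of 264 reactions in this class, by size, the median move is 1.9 kcal/mol for a barrier and 0.4 kcal/mol for a gap, and eight gaps of ten move by 1.0 kcal/mol or less; among the 296 pairs with a called gap in electronic energy the order is the same in free energy for 282, the other way round for none and too close to call for 14; this pair is among those counted.

As for a further pair of this class, the estimate of the gap in free energy is the gap in electronic energy, to within 1.0 kcal/mol in eight cases of ten; against a gap's 0.4 kcal/mol, a barrier's own median move is 1.9 kcal/mol: twice as much or more; what is counted is what the change of the kind of energy does to a pair's gap, not the error of the harmonic treatment.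

Here the gap moves by 1.2 kcal/mol, which is beyond the allowance of 1.0 kcal/mol; the order of the two holds, with the 4-pyridyl member the lower in electronic energy as in free energy.

How often such an estimate holds was counted on some computed cases of the class; for further cases it may hold less often.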